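Take the step as drawn, `C[SiH2:3][CH2:7]/[CH:6]=[CH:8]/c1ccc(C#N)cc1>>C[SiH2:3][C@H:8](c1ccc(C#N)cc1)[CH:6]=[CH2:7]`: the bond Si3-C8 has to form and the bond Si3-C7 has to break. Silicon leaves C7, the methylene end of the allyl unit, and arrives on C8, the carbon that bears the aromatic ring with its cyano group. C7-C6 rises to a double bond, and C6-C8 drops to a single bond. The step drawn here, read from left to right, is a 1,3-silyl shift of an allylsilane. Silicon keeps its methyl group and its two hydrogens, and the ring stays as drawn, so the change is confined to Si3, C6, C7 and C8.

The drawings settle that much, and what remains open has to be asked plainly. How high is the saddle point between these two structures? From which point is that height counted, and does another starting point give another number? If the geometries stay fixed and the level of theory changes, what happens to the height? And where does the step end, in energy, relative to where it began?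

A height needs its terms stated. Throughout, energies are given in electronic energy at ωB97M-V/def2-TZVP//B3LYP-D3(BJ)/def2-SVP in the gas phase, unless something else is named, and a barrier is counted from the reactant at its lowest located minimum. On those terms, the calculation gives the saddle point a barrier of 47.5 kcal/mol in electronic energy above the reactant at its lowest located minimum at ωB97M-V/def2-TZVP//B3LYP-D3(BJ)/def2-SVP in the gas phase.

A sceptic asks next what exactly serves as the zero. The path from the saddle point ends at a minimum on the reactant side, and that minimum is a starting point of its own. Counted from it, the saddle point has a barrier of 47.5 kcal/mol in electronic energy above the minimum at the reactant end of the path at ωB97M-V/def2-TZVP//B3LYP-D3(BJ)/def2-SVP in the gas phase.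

Now the level of theory. One set of geometries can carry several energy evaluations, and each has to be looked at by name. Keeping the structures of the saddle point and of the minima on both sides as B3LYP-D3(BJ)/def2-SVP gave them, the barrier in electronic energy above the reactant at its lowest located minimum in the gas phase is 47.6 kcal/mol at B3LYP-D3(BJ)/def2-SVP, 47.7 kcal/mol at M06-2X/6-31G(d), 45.6 kcal/mol at PBE0-D3(BJ)/def2-SVP and 47.5 kcal/mol at ωB97M-V/def2-TZVP. Each of these numbers also needs comparing with the level that produced the geometries. In electronic energy in the gas phase, the change from B3LYP-D3(BJ)/def2-SVP to M06-2X/6-31G(d)//B3LYP-D3(BJ)/def2-SVP moves the barrier, counted from the reactant at its lowest located minimum, by 0.1 kcal/mol, which counts as about the same. The second comparison uses the same reference: in electronic energy in the gas phase, the change from B3LYP-D3(BJ)/def2-SVP to PBE0-D3(BJ)/def2-SVP//B3LYP-D3(BJ)/def2-SVP lowers the barrier, counted from the reactant at its lowest located minimum, by 2.0 kcal/mol.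

What remains is where the step leads. The path closes with a reaction energy in electronic energy between the minima at the two ends of the path at B3LYP-D3(BJ)/def2-SVP in the gas phase that comes to 6.5 kcal/mol. The step ends with a reaction energy in electronic energy between the minima at the two ends of the path at ωB97M-V/def2-TZVP//B3LYP-D3(BJ)/def2-SVP in the gas phase that comes to 4.4 kcal/mol.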